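At the reactant end of the path nothing has changed yet, and the molecule is still a closed ring. The reaction as drawn is `CO[C:2]1=[CH:4][C:9](=O)[C@H:7]1CC#N>>CO/[C:2]([CH:4]=[C:9]=O)=[CH:7]\CC#N`. The step drawn here, read from left to right, is an electrocyclic ring opening of a cyclobutenone to a vinylketene.

Go through the left-hand structure atom by atom, the way you would check a drawing. The ring holds four carbons: C2, C4, C9 and C7. C2 and C4 share the ring's double bond. C9 is the ketone carbon, with its oxygen as its one substituent, and it sits between C4 and C7. C7 is the saturated ring carbon, joined to both C9 and C2, and it is drawn as a stereocentre with one defined configuration.

Now the groups. C2 bears a methoxy group, with the oxygen bonded directly to the ring. C4 bears a single hydrogen. C7 bears a hydrogen and a cyanomethyl group, which is a methylene carbon with the cyano group at its other end. The cyano group is therefore one carbon removed from the reacting atom C7, while the methoxy oxygen sits directly on the reacting atom C2.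

Next, read across the arrow. C9-C7 breaks, and that opens the ring. No new connection appears between atoms that were unconnected, and no hydrogen moves. The other three bonds stay in place and change their order. C2-C7 rises to a double bond. C9-C4 rises to a double bond. C4-C2 drops to a single bond.

The right-hand structure is an open chain running C9, C4, C2, C7. C9 now carries its oxygen and C4, with double bonds to both, which makes up the ketene end. C4 keeps its hydrogen. C2 keeps the methoxy group and links the ketene end to the new alkene. C7 keeps its hydrogen and the cyanomethyl group, but it is now an alkene carbon and no longer a stereocentre. The product is drawn with one defined alkene geometry, with the methoxy group and the cyanomethyl group on the same side of C2-C7.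

Energies are electronic, at B3LYP-D3(BJ)/def2-SVP in the gas phase, counted from the minimum at the reactant end of the path; how far a bond has come means the share made of its change in Wiberg bond order between the path's two ends. 23.1 kcal/mol up to the saddle point, +5.8 kcal/mol from end to end of the path. The saddle point in numbers: C9-C7 2.16 Å (bond order 0.39). The 632 steps of its class, computed alike, have a median of 59% for how far the breaking bond has come at the saddle point, and eight of ten lie between 56% and 63%; here it is 59%: this step lies inside that span. Of these steps the half with a reaction energy of -1.5 kcal/mol or under has its saddle points at a median of 58%, the other half at 60%: in this class the bonds have come less far at the saddle points of the steps with the lower reaction energies; this step is of the half with the higher reaction energies. Three classes computed alike, in the order of their median reaction energies, each with that median and with the median of how far the bonds have come at its saddle points: a 1,3-dipolar cycloaddition of an azomethine ylide to an alkene, 258 steps: -43.0 kcal/mol, 27%; a 4 pi electrocyclic ring closure of a pentadienyl cation, 43 steps: -19.5 kcal/mol, 29%; this step's class, 632 steps: -1.5 kcal/mol, 59%. On a next step of this step's class allow for 4 points to either side of the class's median: eight of ten or more of its steps lie within that; less far the lower that next step's reaction energy.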